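`CC(=O)O[C@:2]1(C)[CH2:6][CH:7]=[N:3]1>>CC(=O)O/[C:2](C)=[N:3]/[CH:7]=[CH2:6]`

`C[C@@:2]1(c2cccc(C#N)c2)[CH2:6][CH:7]=[N:3]1>>C/[C:2](c1cccc(C#N)c1)=[N:3]\[CH:7]=[CH2:6]`

The two reactions shown share their class: either one, taken from left to right as drawn, is a four-electron ring opening of a 1-azetine.

In both the acetoxy member and the 3-cyanophenyl member, the left-hand side holds a four-membered ring of three carbons and one nitrogen, and the carbon next to that nitrogen bears a methyl group. Around the ring the atoms run C2, C6, C7, N3 and back to C2, with C6 a methylene carbon and C7 double-bonded to N3. The right-hand side of each reaction is an open chain, with a methylene end at C6 and the sequence C6, C7, N3, C2. The same changes apply to both members. C6-C2 breaks. C6-C7 rises to a double bond, N3-C2 rises to a double bond, and C7-N3 drops to a single bond.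

The one group changed is the group on C2. The acetoxy member has an acetoxy group there, bound through its single-bonded oxygen. The 3-cyanophenyl member has a 3-cyanophenyl group there, bound through a ring carbon. On both sides of each reaction this group stands directly on C2, an atom whose bonds change. The cyano group stands further off, at the third position of the phenyl ring.

A difference of 1.0 kcal/mol or less is too close to call; above that, the lower reaction energy is the more negative or less positive one; either member's reaction energy is a difference between the reactant and the product, each at its lowest located minimum: right-hand side less left-hand side; the four reaction energies are electronic energies, computed at B3LYP-D3(BJ)/def2-SVP; in the solvent model no structure is relaxed again: reactants and products stand as optimised in the gas phase.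

In the gas phase, -10.4 kcal/mol is computed as the reaction energy of the acetoxy member, -12.1 kcal/mol as that of the 3-cyanophenyl member; the difference comes to 1.7 kcal/mol, and the lower value belongs to the 3-cyanophenyl member.

The acetoxy member's reaction energy in a conductor-like polarizable continuum model of toluene amounts to -10.2 kcal/mol, the 3-cyanophenyl member's to -11.8 kcal/mol, so that the 3-cyanophenyl member lies 1.6 kcal/mol lower.

The 3-cyanophenyl member's reaction energy less the acetoxy member's equals the energy of an exchange on paper, in which the 3-cyanophenyl member's reaction runs forwards and the acetoxy member's backwards.

Putting the conductor-like model of toluene in place of the gas phase shifts the acetoxy member's reaction energy by +0.2 kcal/mol and the 3-cyanophenyl member's by +0.3 kcal/mol; the difference between the two changes by 0.1 kcal/mol, from -1.7 kcal/mol to -1.6 kcal/mol.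

The count for this class covers 313 pairs built from 264 reactions: the median shift of a reaction energy is 0.5 kcal/mol in size, the median change of a difference 0.2 kcal/mol; eight in ten differences change by 0.5 kcal/mol or less; for the 232 pairs that can be ranked in the gas phase, the ranking in the conductor-like model of toluene is the same in 225, reversed in none and too close to call in 7; this pair was itself counted.

If a further pair from the class is to be judged, carry the difference in the gas phase over unchanged; eight times out of ten the difference in the conductor-like model of toluene lies within 0.5 kcal/mol of that; of the 232 ranked pairs the ranking survives in 225; one reaction energy alone shifts by 0.5 kcal/mol in the median, at least double the 0.2 kcal/mol of a difference; agreement between the two settings is counted; the accuracy of the continuum model is a separate matter.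

Carried over unchanged, this pair's difference would be off by 0.1 kcal/mol, within the 0.5 kcal/mol allowed; the ranking is the same both times: the 3-cyanophenyl member lies lower in the gas phase and in the conductor-like model of toluene.

How often such an estimate holds was counted on some computed cases of the class; for further cases it may hold less often.

The gas-phase reaction energies are better taken from ωB97M-V/def2-TZVP, which on the same geometries gives -4.7 kcal/mol for the acetoxy member and -5.0 kcal/mol for the 3-cyanophenyl member. By those values the two reaction energies are too close to rank. In toluene, by the same solvent shifts as above, they become -4.5 kcal/mol for the acetoxy member and -4.7 kcal/mol for the 3-cyanophenyl member, so there the two reaction energies are too close to rank.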